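In the reaction `N#C[C:6]1=[CH:4][CH:3]=[CH:7]C1.C[C:8](c1ncco1)=[S:9]>>C[C@:8]1(c2ncco2)[C@@H:7]2C[C@@:6](C#N)([CH:4]=[CH:3]2)[S:9]1`, two new bonds have to form, C7-C8 and C6-S9; C8-S9, C4-C6 and C7-C3 each drops to a single bond, while C3-C4 rises to a double bond. The step drawn here, read from left to right, is a hetero-Diels-Alder reaction of a diene with a thiocarbonyl compound. The diene `N#C[C:6]1=[CH:4][CH:3]=[CH:7]C1` is a cyclopentadiene: a five-membered carbon ring in which C6, C4, C3 and C7 form the conjugated chain and a methylene carbon links its two ends. C6 carries a cyano group, and C7 carries one hydrogen atom. The thioketone `C[C:8](=[S:9])c1ncco1` has its thiocarbonyl carbon C8 joined to the sulfur atom S9, to a methyl group and to an oxazole ring; the ring is attached through its carbon between nitrogen and oxygen. The product `C[C@@:8]1(c2ncco2)[S:9][C@:6]2(C#N)[CH:4]=[CH:3][C@H:7]1C2` is a bicyclic sulfide with C6 and C7 as its bridgeheads. Three bridges link these two atoms: the methylene carbon, the pair C4 and C3, and the pair S9 and C8. The sulfur atom now stands between C6 and C8. C6 bears the cyano group, S9, C4 and the methylene carbon. C7 bears its hydrogen atom, C3, C8 and the methylene carbon. C8 bears the methyl group, the oxazole ring, S9 and C7. C3 and C4 each bear one hydrogen atom. C6, C7 and C8 are stereocentres in the product as drawn. All energies are electronic energies in the gas phase; the geometries come from B3LYP-D3(BJ)/def2-SVP and stay the same at both levels; reaction energies are differences between the separate, relaxed molecules of the two sides. For this step the calculation gives a reaction energy of -16.7 kcal/mol at B3LYP-D3(BJ)/def2-SVP and of -11.6 kcal/mol at B3LYP-D3(BJ)/def2-TZVP: a shift of +5.1 kcal/mol. Over 160 counted steps of this class, the median shift is +5.4 kcal/mol, with eight of ten between +4.4 kcal/mol and +6.3 kcal/mol; among those counted, this step lies inside that span. For a further step of this class, add 5.4 kcal/mol to its reaction energy at B3LYP-D3(BJ)/def2-SVP to estimate the one at B3LYP-D3(BJ)/def2-TZVP, allowing 1.0 kcal/mol, that span's farthest reach from its median; such a margin covers the move from one level to the other and says nothing of the error left at the second. On this step: -16.7 kcal/mol plus 5.4 kcal/mol gives -11.3 kcal/mol; the value computed at B3LYP-D3(BJ)/def2-TZVP is -11.6 kcal/mol; the two values lie 0.3 kcal/mol apart, inside the margin; taken over unchanged, the value at B3LYP-D3(BJ)/def2-SVP would lie 5.1 kcal/mol from the one at B3LYP-D3(BJ)/def2-TZVP. This step's reaction energy is better taken from ωB97M-V/def2-TZVP, which on the same geometries gives -23.2 kcal/mol.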